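When people quote "the barrier" for this step, which number do they mean, given that one saddle point can be counted in several ways?

Look first at what the drawing shows: `C/[CH:6]=[S+:5]/[O-:1].COC(=O)[C:4]#[C:3]C(F)(F)F>>COC(=O)[C:4]1=[C:3](C(F)(F)F)[C@H:6](C)[S:5][O:1]1`. On the left, C6 carries a methyl group and is joined to S5, which carries O1. In the other molecule, C3 bears the trifluoromethyl group and C4 bears the ester group, and a triple bond joins C3 and C4. On the right, C6-C3 and O1-C4 are new bonds, C6-S5 drops to a single bond, and C3-C4 drops to a double bond. The ring as drawn has five atoms: C3, C4, O1, S5 and C6.

As drawn, from left to right, this step is a 1,3-dipolar cycloaddition of a sulfine (a thiocarbonyl oxide) to an alkyne.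

Now think about what a forecaster could say from the structures alone. The forecaster reasoned that the ester and the trifluoromethyl group make the alkyne strongly electron-poor, which should lower the barrier. It reasoned that sulfines are moderately stabilized dipoles and that the transition state must bend the alkyne and the dipole, and it expected these costs to work against that lowering. For the reaction energy, the forecaster reasoned that trading two pi bonds for two sigma bonds should release energy. It expected the sulfur-oxygen bond, which it mistook for a new bond (the sulfine already has it) and thought not especially strong, and the lost stabilization of the dipole to temper that release. It expected conjugation of the new ring double bond with the ester and the ring oxygen to help.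

Before any number, we need a convention: barriers are counted from the separated molecules; unless something else is named they are given in electronic energy, in the gas phase, at ωB97M-V/def2-TZVP//B3LYP-D3(BJ)/def2-SVP. For this saddle point the calculation gives a barrier of 14.2 kcal/mol in electronic energy above the separated molecules at ωB97M-V/def2-TZVP//B3LYP-D3(BJ)/def2-SVP in the gas phase. The blind forecast of 18.0 kcal/mol for the barrier in electronic energy above the separated molecules at ωB97M-V/def2-TZVP//B3LYP-D3(BJ)/def2-SVP in the gas phase was 3.8 kcal/mol too high.

The same saddle point also has a barrier of 21.0 kcal/mol in electronic energy above the complex of the two partners at ωB97M-V/def2-TZVP//B3LYP-D3(BJ)/def2-SVP in the gas phase.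

Next, keep the geometries and change the method of the single-point energy. With the saddle point and the minima on both sides kept as optimised at B3LYP-D3(BJ)/def2-SVP, the barrier in electronic energy above the separated molecules in the gas phase comes to 3.7 kcal/mol at B3LYP-D3(BJ)/def2-SVP, 4.0 kcal/mol at B3LYP-D3(BJ)/6-31G(d), 14.8 kcal/mol at M06-2X/def2-TZVP, 11.3 kcal/mol at ωB97X-D/6-311+G(d,p) and 14.2 kcal/mol at ωB97M-V/def2-TZVP. Take the shifts one at a time, beginning from the geometry's own level: going from B3LYP-D3(BJ)/def2-SVP to B3LYP-D3(BJ)/6-31G(d)//B3LYP-D3(BJ)/def2-SVP, in electronic energy in the gas phase, moves the barrier, counted from the separated molecules, by 0.3 kcal/mol, which counts as about the same. Then comes a change of functional: going from B3LYP-D3(BJ)/def2-SVP to M06-2X/def2-TZVP//B3LYP-D3(BJ)/def2-SVP, in electronic energy in the gas phase, raises the barrier, counted from the separated molecules, by 11.1 kcal/mol. Another change of functional follows: going from B3LYP-D3(BJ)/def2-SVP to ωB97X-D/6-311+G(d,p)//B3LYP-D3(BJ)/def2-SVP, in electronic energy in the gas phase, raises the barrier, counted from the separated molecules, by 7.6 kcal/mol.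

The continuum media come last, two models for each of two solvents. For the first solvent, going from the gas phase to a conductor-like polarizable continuum model of acetonitrile at B3LYP-D3(BJ)/def2-SVP, in electronic energy, raises the barrier, counted from the separated molecules, by 2.0 kcal/mol, and going from the gas phase to the SMD (solvation model based on density) continuum model of acetonitrile at B3LYP-D3(BJ)/def2-SVP, in electronic energy, raises the barrier, counted from the separated molecules, by 1.4 kcal/mol. For the second, going from the gas phase to a conductor-like polarizable continuum model of toluene at B3LYP-D3(BJ)/def2-SVP, in electronic energy, raises the barrier, counted from the separated molecules, by 1.1 kcal/mol, and going from the gas phase to the SMD (solvation model based on density) continuum model of toluene at B3LYP-D3(BJ)/def2-SVP, in electronic energy, raises the barrier, counted from the separated molecules, by 1.1 kcal/mol.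

That leaves the place where the step leads. The step has a reaction energy of -58.4 kcal/mol in electronic energy between the separate, relaxed molecules of the two sides at ωB97M-V/def2-TZVP//B3LYP-D3(BJ)/def2-SVP in the gas phase. The blind forecast of -31.0 kcal/mol for the reaction energy in electronic energy between the separate, relaxed molecules of the two sides at ωB97M-V/def2-TZVP//B3LYP-D3(BJ)/def2-SVP in the gas phase was 27.4 kcal/mol too high. The path has a reaction energy of -51.4 kcal/mol in electronic energy between the minima at the two ends of the path at ωB97M-V/def2-TZVP//B3LYP-D3(BJ)/def2-SVP in the gas phase. The path also has a reaction energy of -59.3 kcal/mol in electronic energy between the minima at the two ends of the path at B3LYP-D3(BJ)/def2-SVP in the gas phase.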